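The ring of reacting atoms at the saddle point of `[N-:7]=[N+:9]=[O:6].CCC(=O)/[CH:1]=[CH:8]\C>>CCC(=O)[C@H:1]1[N:7]=[N:9][O:6][C@H:8]1C` holds five atoms: N7, N9 and O6 from the three-atom chain, C1 and C8 from the carbon-carbon double bond. The step drawn here, read from left to right, is a 1,3-dipolar cycloaddition of nitrous oxide to an alkene. The shape at that saddle point is s-cis: the oxygen of the non-reacting carbonyl group on C1 stands on the same side of its bond to C1 as the double bond C8-C1.

Which atoms meet which? The drawing settles that. The chain has N7 at one end with a formal negative charge, O6 at the other end, and N9 in the middle with a formal positive charge. In the other molecule, C1 carries the carbonyl group, whose far side bears an ethyl group, and C8 carries a methyl group. In the drawn product N7 is bonded to C1 and O6 is bonded to C8, so two bonds form: N7-C1 and O6-C8. C8-C1 drops to a single bond. O6-N9 drops to a single bond as well. The drawn product carries no formal charge, and the carbonyl group and the methyl group remain as substituents on the new ring.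

Where do the geometries come from? The saddle point and the minima on both sides were optimised at B3LYP-D3(BJ)/def2-SVP, in the gas phase. Every other level named here is a single point on those geometries. Two questions stay open: what does each other level do to the barrier of this saddle point, and what does each make of the reaction energy?

Take the barrier. For what comes now, unless something else is named, barriers are counted from the separated molecules and given in electronic energy, in the gas phase, at B3LYP-D3(BJ)/def2-SVP. The levels come in turn, one name after another, and the two that differ in basis set alone stand next to each other. First, going from B3LYP-D3(BJ)/def2-SVP to PBE0-D3(BJ)/def2-TZVP//B3LYP-D3(BJ)/def2-SVP, in electronic energy in the gas phase, raises the barrier, counted from the separated molecules, by 2.6 kcal/mol. Next, going from B3LYP-D3(BJ)/def2-SVP to ωB97M-V/def2-TZVP//B3LYP-D3(BJ)/def2-SVP, in electronic energy in the gas phase, raises the barrier, counted from the separated molecules, by 4.3 kcal/mol. Third in the row, going from B3LYP-D3(BJ)/def2-SVP to ωB97X-D/def2-SVP//B3LYP-D3(BJ)/def2-SVP, in electronic energy in the gas phase, raises the barrier, counted from the separated molecules, by 4.3 kcal/mol. Last, going from B3LYP-D3(BJ)/def2-SVP to ωB97X-D/def2-TZVP//B3LYP-D3(BJ)/def2-SVP, in electronic energy in the gas phase, raises the barrier, counted from the separated molecules, by 7.7 kcal/mol.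

And the barriers themselves, in that same order of levels? The barrier in electronic energy above the separated molecules in the gas phase, always with the saddle point and the minima on both sides as optimised at B3LYP-D3(BJ)/def2-SVP, comes to 22.7 kcal/mol at B3LYP-D3(BJ)/def2-SVP, 25.3 kcal/mol at PBE0-D3(BJ)/def2-TZVP, 27.0 kcal/mol at ωB97M-V/def2-TZVP, 27.0 kcal/mol at ωB97X-D/def2-SVP and 30.4 kcal/mol at ωB97X-D/def2-TZVP.

What of the energy between the two sides of the drawing, the open chain and the alkene on the left, the closed ring on the right? For the ring closure, the calculation has a -4.7 kcal/mol reaction energy at B3LYP-D3(BJ)/def2-SVP in the gas phase, in electronic energy, between the separate, relaxed molecules of the two sides. Single points on the same minima give a -8.4 kcal/mol reaction energy at PBE0-D3(BJ)/def2-TZVP//B3LYP-D3(BJ)/def2-SVP in the gas phase, in electronic energy, between the separate, relaxed molecules of the two sides. Next comes a -10.7 kcal/mol reaction energy at ωB97M-V/def2-TZVP//B3LYP-D3(BJ)/def2-SVP in the gas phase, in electronic energy, between the separate, relaxed molecules of the two sides. Then comes a -9.4 kcal/mol reaction energy at ωB97X-D/def2-SVP//B3LYP-D3(BJ)/def2-SVP in the gas phase, in electronic energy, between the separate, relaxed molecules of the two sides. The last of the levels has a -6.0 kcal/mol reaction energy at ωB97X-D/def2-TZVP//B3LYP-D3(BJ)/def2-SVP in the gas phase, in electronic energy, between the separate, relaxed molecules of the two sides.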